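`O=[C:2]1[CH2:6][C@H:8](c2ccc(C(F)(F)F)cc2)[O:4]1>>O=[C:2]=[O:4].FC(F)(F)c1ccc([CH:8]=[CH2:6])cc1`

`O=[C:2]1[CH2:6][C@H:8](c2ccncc2)[O:4]1>>O=[C:2]=[O:4].c1cc([CH:8]=[CH2:6])ccn1`

Read from left to right, both reactions drawn here are of one class: each is a loss of carbon dioxide from a beta-lactone ([2+2] cycloreversion to an alkene).

The single change between the two structures is the group on C8: the 4-(trifluoromethyl)phenyl member carries a benzene ring bearing a trifluoromethyl group, and the 4-pyridyl member carries a pyridine ring. Each reactant contains a four-membered ring of three carbon atoms and one oxygen atom, closed by an ester linkage. Within that ring, C2 is the carbonyl carbon, bonded to its exocyclic oxygen, to O4 and to C6. C6 is a methylene carbon, and C8 bears one hydrogen and the varied group and is bonded to O4. The varied group is attached through one of its ring carbons directly to C8, an atom at which a bond breaks. In the 4-(trifluoromethyl)phenyl member the trifluoromethyl group stands para to that attachment; in the 4-pyridyl member the ring nitrogen occupies the para position. Two bonds break in each reaction, C6-C2 and C8-O4, and no new bond forms. C6-C8 rises to a double bond, and O4-C2 rises to a double bond. C2 and its two oxygen atoms make up the carbon dioxide. The other product of each reaction is a terminal alkene, with C6 as its methylene end and C8 holding one hydrogen and the varied group.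

The level B3LYP-D3(BJ)/def2-SVP and the gas phase hold for every barrier here; a barrier means, for both members, the height above the reactant at its lowest located minimum; no structure is optimised anew for the other kind of energy: geometries and harmonic frequencies are those of B3LYP-D3(BJ)/def2-SVP; no lower barrier is named where the two lie within 1.0 kcal/mol; for the free energies every molecule counts as an ideal gas at 1 atm and 298.15 K. In electronic energy the barrier is 33.7 kcal/mol for the 4-(trifluoromethyl)phenyl member and 35.2 kcal/mol for the 4-pyridyl member; between the two lies a gap of 1.5 kcal/mol, the 4-(trifluoromethyl)phenyl member being the lower. In free energy one finds a barrier of 30.5 kcal/mol for the 4-(trifluoromethyl)phenyl member and of 32.1 kcal/mol for the 4-pyridyl member: the 4-(trifluoromethyl)phenyl member has the lower one, by 1.6 kcal/mol. With the change of the kind of energy the 4-(trifluoromethyl)phenyl member's barrier moves by -3.2 kcal/mol and the 4-pyridyl member's by -3.1 kcal/mol; taken as the 4-pyridyl member's barrier less the 4-(trifluoromethyl)phenyl member's, the gap is +1.5 kcal/mol in electronic energy and +1.6 kcal/mol in free energy, a move of 0.1 kcal/mol. Among 196 counted pairs that 106 reactions of the class form, a single barrier moves by a median of 3.1 kcal/mol, the gap of a pair by a median of 0.3 kcal/mol, signs left aside; eight of ten gaps keep within 0.7 kcal/mol; counted over the 151 pairs whose gap is called in electronic energy: the same order in free energy in 142, the other order in none, too close to call in 9; this pair is one of those counted. If a further pair of this class is in question, the gap in free energy is usually found within 0.7 kcal/mol of the gap in electronic energy; a barrier by itself moves by 3.1 kcal/mol in the median, at least twice as far as a gap (0.3 kcal/mol); these numbers leave aside how near the harmonic treatment comes to the truth. This pair's gap moves by 0.1 kcal/mol, within the 0.7 kcal/mol that eight of ten keep; the pair's order holds: the 4-(trifluoromethyl)phenyl member has the lower barrier in electronic energy and in free energy.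

How often such an estimate holds was counted on some computed cases of the class; for further cases it may hold less often.

The electronic barriers are better taken from ωB97M-V/def2-TZVP, which on the same geometries gives 40.7 kcal/mol for the 4-(trifluoromethyl)phenyl member and 42.0 kcal/mol for the 4-pyridyl member.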